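The forecaster pictured a strongly electrophilic and reactive trifluoromethyl radical meeting the chlorinated benzo ring of the substrate: `c12/C(=C3/N[c:3]4[cH:7][cH:8]c(cc4C3=O)Cl)C(=O)N(c2nccc1)C.F[C:9](F)F>>[C:9](F)([C@@H:7]1[CH:8]=C(Cl)C=C2[C:3]1N/C(C2=O)=C1\C(N(C)c2c1cccn2)=O)(F)F`. What happens here is an addition of a small carbon radical to a ring carbon of a six-membered aromatic ring.

Let us read the drawing together. C7 is a ring carbon with one hydrogen, bonded to C3 and C8, and C3 carries the ring nitrogen. The one bond that forms is C7-C9. On the product side C7 is tetrahedral, C3-C7 and C7-C8 drop to single bonds, and C3 bears the unpaired electron.

Now we retrace the forecaster's thinking, with nothing but these structures in front of us. The forecaster reasoned that forming the new carbon-carbon bond would be clearly exothermic, so the transition state should be early. It expected the nitrogen lone pair to favour attack at C7 and to stabilise the spin developing on C3. The forecaster argued that the ring carbonyl group and the chlorine would offset some of this polar advantage. The forecaster judged that the nitrogen's donation would be only moderate, because the nitrogen would also belong to a push-pull system with the alkene and carbonyl groups. The forecaster concluded that the free energy barrier would be dominated by the entropy lost when two species combine into one. The forecaster reasoned that an early transition state would leave the forming C7-C9 bond long.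

Now we turn to the calculation. Energies are gas-phase free energy (1 atm, 298 K, low modes treated after Grimme), measured from the separate molecules. The source of both geometries and energies is OrbMol v2, which is a neural network potential.

We take the energies up on the board next. For the step as drawn we have a reaction energy of -13.7 kcal/mol, between the separate, relaxed molecules of the two sides. How high is the climb to the transition state? The computation yields a 15.6 kcal/mol barrier. The blind guess of 10.0 kcal/mol for the barrier lay 5.6 kcal/mol too low. The path was followed from one initial conformer.

Now we look at the bonds around C7, one picture at a time. We read C3-C7 at 1.39 Å at the path's reactant end and C7-C8 at 1.39 Å at the path's start. Beside them we set the product, which has C3-C7 measuring 1.49 Å at the product end of the path, C7-C8 at 1.51 Å at the path's end and C7-C9 at 1.53 Å at the product end of the path. At the saddle point we find C3-C7 measuring 1.41 Å in the transition state, C7-C8 at 1.41 Å at the transition state and C7-C9 at 2.25 Å at the saddle point. The guess of 2.35 Å for C7-C9 proved 0.10 Å too long. The potential was built to copy ωB97M-V in def2-TZVPD. The energy of the separated reactants was raised by four tenths of a kcal/mol, a correction fitted to DFT on like steps.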